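A forecaster working from the page alone sees the structures, the bonds that change, the level of theory and the medium. The barrier, the bond lengths and the look of the transition state stay hidden, and no number of the calculation is in view. The reaction as drawn is `[F:4][C:3][F:7].FC(F)(F)[C:1]#[C:8]c1ccc(Cl)cc1>>FC(F)(F)[C:1]1=[C:8](c2ccc(Cl)cc2)[C@:3]1([F:4])[F:7]`. The step drawn here, read from left to right, is an addition of a singlet carbene to an alkyne (a cyclopropene forms). Partner A is `[F:4][C:3][F:7]`, which bears C3, F4 and F7, and partner B is `FC(F)(F)[C:1]#[C:8]c1ccc(Cl)cc1`, which bears C1 and C8. In partner B, C1 carries the trifluoromethyl group and C8 carries the chlorinated phenyl ring. Two bonds form, C3-C1 and C3-C8, and C3 keeps F4 and F7 in the product as drawn.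

The forecaster pictured a filled lone pair and an empty orbital on C3. It reasoned that the two fluorines feed that empty orbital and make partner A a sluggish, mildly electrophilic reagent. The forecaster judged the triple bond of partner B to be a weak nucleophile for such a reagent. Both features should raise the barrier, though the step should remain strongly exothermic because two new bonds replace one pi bond and the lone pair. The forecaster reasoned that positive character should gather on the alkyne carbon best able to bear it. It reasoned that the aryl ring on C8 would stabilise such charge, while the trifluoromethyl group on C1 would destabilise it. C3 should therefore lean toward C1, so C3-C1 should be the shorter forming bond at the transition state and C3-C8 the longer one. Since the step should release much energy and partner A should still be reactive, the transition state should come early, with both forming bonds still long.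

The optimised saddle point supplies the geometry. Its bond to the carbon bearing the trifluoromethyl group appears as C3-C1 measuring 2.55 Å at the transition state; the forecast of 2.10 Å for C3-C1 is 0.45 Å shorter than the calculated value. The other forming bond appears as C3-C8 measuring 2.01 Å. The forecast of 2.50 Å for C3-C8 is 0.49 Å longer than the calculated value. The forecast that C3-C1 would be the shorter forming bond does not hold: at this saddle point C3-C8 is the shorter one. For scale, the path closes with C3-C1 measuring 1.45 Å at the product end of the path and C3-C8 measuring 1.46 Å.

Bond orders describe the same structure in electronic terms, and bond orders are Wiberg bond orders in the IAO basis and charges are IAO charges, at B3LYP-D3(BJ)/def2-SVP. The two new contacts stand as C3-C1 with a bond order of 0.29 at the transition state and C3-C8 with a bond order of 0.37. The old triple bond appears as C1-C8 with a bond order of 2.36. The two bonds to fluorine appear as F4-C3 with a bond order of 1.09 and C3-F7 with a bond order of 1.09. Of the two forming bonds, C3-C1 has covered 29% of the way to its product bond order, and C3-C8 has covered 38% of the way to its product bond order. On average the two forming bonds stand at 33% of their change in bond order, and the structure has a synchronicity of 0.86 at the transition state. As for the position of the saddle point along the path, the blind forecast that the transition state would be early holds: this is an early transition state. The path runs in one stage.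

The energetic side of the step comes next, and barriers are counted from the separated molecules; unless something else is named they are given in enthalpy, in the gas phase, at ωB97M-V/def2-TZVP//B3LYP-D3(BJ)/def2-SVP. The frontier orbitals of partner A are the HOMO of partner A at -8.2 eV at B3LYP-D3(BJ)/def2-SVP and the LUMO of partner A at -2.4 eV at B3LYP-D3(BJ)/def2-SVP. Those of partner B are the HOMO of partner B at -7.0 eV at B3LYP-D3(BJ)/def2-SVP and the LUMO of partner B at -1.9 eV at B3LYP-D3(BJ)/def2-SVP. Pairing them across the two molecules, the gap from the HOMO of partner B to the LUMO of partner A at B3LYP-D3(BJ)/def2-SVP, 4.6 eV, is smaller than the gap from the HOMO of partner A to the LUMO of partner B at B3LYP-D3(BJ)/def2-SVP, 6.3 eV. The electron count at the saddle point runs the same way: partner A has taken up 0.03 e of charge at the transition state, and partner B has given up 0.03 e of charge at the transition state.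

Reaching the saddle point has a price on each side. One side pays 0.3 kcal/mol of electronic energy to distort partner A into its transition-state shape at B3LYP-D3(BJ)/def2-SVP in the gas phase. The other side pays 8.7 kcal/mol of electronic energy to distort partner B into its transition-state shape at B3LYP-D3(BJ)/def2-SVP in the gas phase. Against these stands an electronic interaction energy of -3.3 kcal/mol between the two distorted partners at the transition state at B3LYP-D3(BJ)/def2-SVP in the gas phase. Over the whole step the calculation has a reaction energy in enthalpy between the separate, relaxed molecules of the two sides at ωB97M-V/def2-TZVP//B3LYP-D3(BJ)/def2-SVP in the gas phase that comes to -49.2 kcal/mol. For the climb itself, one figure is a barrier in electronic energy above the separated molecules at B3LYP-D3(BJ)/def2-SVP in the gas phase that comes to 5.6 kcal/mol. The climb that the step has to pay is a barrier in enthalpy above the separated molecules at ωB97M-V/def2-TZVP//B3LYP-D3(BJ)/def2-SVP in the gas phase that comes to 13.3 kcal/mol. The blind forecast of 13.0 kcal/mol for the barrier in enthalpy above the separated molecules at ωB97M-V/def2-TZVP//B3LYP-D3(BJ)/def2-SVP in the gas phase lies 0.3 kcal/mol under the calculated value and counts as a hit.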